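For the step `CC(C)(SC(c1ccccc1)(c1ccccc1)c1ccccc1)[CH:8]N.COC(=O)[CH:7]=[CH2:1]>>COC(=O)[CH:7][CH2:1][C@H:8](N)C(C)(C)SC(c1ccccc1)(c1ccccc1)c1ccccc1`, how long is the new carbon-carbon bond at the saddle point, and how large is the barrier?

The reactants are the substrate and the methyl acrylate. The change drawn is an addition of a carbon radical to an alkene bearing an acceptor group. In the substrate, C8 carries one hydrogen, an amino group and a quaternary carbon; that carbon bears two methyl groups and a sulfur atom, and the sulfur is joined to a carbon with three phenyl rings. In the methyl acrylate, C1 is the methylene end of the alkene and C7 carries the ester group. One bond forms, C8-C1, and no bond is drawn as breaking. C1-C7 falls to a single bond. In the product, C8 bears a hydrogen, the amino group, the quaternary carbon and the new link to C1, while C7 carries one hydrogen, the ester group and the unpaired electron.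

How close are C8 and C1 in the transition state, and how long is C1-C7 there? In the reactant, the alkene has C1-C7 at 1.32 Å at the reactant end. The transition state has C8-C1 measuring 2.23 Å in the transition structure, alongside C1-C7 measuring 1.37 Å in the transition structure. The product has a C8-C1 length of 1.57 Å at the end of the path, alongside C1-C7 measuring 1.48 Å at the end of the path.

Turning to the climb, numbers mean gas-phase free energy (Grimme's treatment of low modes, 1 atm and 298 K), counted from the partners' complex. The origin of energies and coordinates is a neural network potential, OrbMol v2. This addition has an 11.2 kcal/mol barrier. And where does the product side lie? The step closes with a reaction energy of -4.6 kcal/mol, between the path's two minima. The start is one located arrangement of the partners, in one conformer, which need not be the lowest. The potential approximates ωB97M-V in def2-TZVPD.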